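The forecaster thought at once of a hydrogen hopping between two neighbours in a ring. The starting material is `Nc1cn[nH]c1`, a five-membered ring with two adjacent nitrogens and an amino group on a ring carbon. In the labelled drawing `Nc1c[nH][n:5][cH:9]1`, the hydrogen H9 sits on the ring carbon C9, and C9 is bonded to the ring nitrogen N5, which carries no hydrogen. In the step at hand C9-H9 breaks and N5-H9 forms. The reacting atoms C9, H9 and N5 make a ring of three atoms at the transition state. The product is `Nc1[c-:9][nH:5][nH][cH+]1`, drawn with hydrogen on both ring nitrogens, a negative formal charge on C9 and a positive formal charge on another ring carbon.

The forecaster reasoned that a hydrogen passing between two directly bonded atoms would have to go through a tight, acute three-centre arrangement. It reasoned that such a shift should be costly even if the two ends were level in energy. The forecaster judged that the charge-separated product would lie high above the starting ring, and it thought that trading the bond to carbon for a bond to nitrogen would not pay for that. The forecaster held that the amino group could soften this cost without removing it. From a costly shift and a high-lying product the forecaster expected a tall barrier. It also expected a transition state that would look like the product. The bond from carbon to hydrogen should then be considerably stretched, and the bond from nitrogen to hydrogen was expected to be close to made.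

Now to the geometry of the saddle point. The hydrogen starts with a C9-H9 distance of 1.09 Å at the reactant end of the path. The calculation gives lengths of 1.19 Å for N5-H9 and 1.37 Å for C9-H9 at the transition state. When the move is over, the calculation gives an N5-H9 distance of 1.01 Å at the product end of the path.

How far have the two bonds changed at that point? A word on the measures: bond orders are Wiberg bond orders in the IAO basis and charges are IAO charges, at B3LYP-D3(BJ)/def2-SVP. The calculation gives N5-H9 with a bond order of 0.50 at the transition state and C9-H9 with a bond order of 0.38. By this count, on average the two forming and breaking bonds stand at 59% of their change in bond order. The calculation also finds that the path runs in one stage.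

What does the hop cost? For the energies, the level is ωB97M-V/def2-TZVP//B3LYP-D3(BJ)/def2-SVP in the gas phase and the energies are given in electronic energy, unless something else is named; a barrier is counted from the minimum at the reactant end of the path. The calculation gives a barrier of 77.2 kcal/mol in electronic energy above the minimum at the reactant end of the path at ωB97M-V/def2-TZVP//B3LYP-D3(BJ)/def2-SVP in the gas phase. For the whole step it gives a reaction energy of 45.2 kcal/mol in electronic energy between the minima at the two ends of the path at ωB97M-V/def2-TZVP//B3LYP-D3(BJ)/def2-SVP in the gas phase.

Then the guesses, one at a time. On the new bond to nitrogen, the blind forecast of 1.28 Å for N5-H9 at the transition state came out 0.09 Å too long, which counts as a hit. On the old bond to carbon, the forecast of 1.40 Å for C9-H9 came out 0.03 Å too long, which counts as a hit. On the look of the saddle point, the blind forecast that the transition state would be late does not hold: this is a central transition state. On the height of the climb, the blind forecast of 68.0 kcal/mol for the barrier in electronic energy above the minimum at the reactant end of the path at ωB97M-V/def2-TZVP//B3LYP-D3(BJ)/def2-SVP in the gas phase came out 9.2 kcal/mol too low.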